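`O=[S:2](c1ccco1)c1ccco1.C[C:8](=[O:7])[O:6][OH:9]`

S2-O9 and H9-O7 have to be made, and O9-H9 and O9-O6 have to be broken, in `O=[S:2](c1ccco1)c1ccco1.C[C:8](=[O:7])[O:6][OH:9]>>O=[S:2](c1ccco1)(c1ccco1)=[O:9].C[C:8]([OH:7])=[O:6]`. As drawn, from left to right, this step is an oxidation of a sulfoxide to a sulfone by a peracid.

I read the left side. S2 carries one oxygen and two furan rings. O9 stands at the end of the peracid, bonded to O6 and to H9. O6 links O9 to C8, and C8 holds O7 as a double bond and a methyl group.

Now I read the right side. O9 is on S2, so S2 carries two oxygens. The former H9 is on O7. C8-O7 drops to a single bond. O6-C8 rises to a double bond. So O6 and O7 trade roles around C8. The methyl group stays on C8, and the furan rings are drawn alike on both sides. I commit to that bookkeeping and move on.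

This is one step with one saddle point. Now the questions. How high is that saddle point? Which kind of energy do I quote, and from what zero? What happens to the height when the structures stay and the level changes? Where does the step end?

I need a convention before any number. Energies are given in electronic energy at ωB97M-V/def2-TZVP//B3LYP-D3(BJ)/def2-SVP in the gas phase, unless something else is named, and a barrier is counted from the separated molecules. With that settled, I take the height: the step has a barrier of 20.4 kcal/mol in electronic energy above the separated molecules at ωB97M-V/def2-TZVP//B3LYP-D3(BJ)/def2-SVP in the gas phase.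

Next I hold the geometries still and change only the level. Keeping the structures of the saddle point and of the minima on both sides as B3LYP-D3(BJ)/def2-SVP gave them, the barrier in electronic energy above the separated molecules in the gas phase is 7.7 kcal/mol at B3LYP-D3(BJ)/def2-SVP, 23.4 kcal/mol at M06-2X/6-311+G(d,p), 12.5 kcal/mol at PBE0-D3(BJ)/def2-TZVP, 20.3 kcal/mol at ωB97X-D/def2-TZVP and 20.4 kcal/mol at ωB97M-V/def2-TZVP.

I now take the level that made the structures as my reference and go through the comparisons one by one. In electronic energy in the gas phase, the change from B3LYP-D3(BJ)/def2-SVP to PBE0-D3(BJ)/def2-TZVP//B3LYP-D3(BJ)/def2-SVP raises the barrier, counted from the separated molecules, by 4.8 kcal/mol. On to the next pair. In electronic energy in the gas phase, the change from B3LYP-D3(BJ)/def2-SVP to ωB97X-D/def2-TZVP//B3LYP-D3(BJ)/def2-SVP raises the barrier, counted from the separated molecules, by 12.6 kcal/mol. One pair remains. In electronic energy in the gas phase, the change from B3LYP-D3(BJ)/def2-SVP to M06-2X/6-311+G(d,p)//B3LYP-D3(BJ)/def2-SVP raises the barrier, counted from the separated molecules, by 15.7 kcal/mol.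

That closes the levels. Where does the step lead? I go to the two ends of the path.

The step has a -59.5 kcal/mol reaction energy in electronic energy between the minima at the two ends of the path at B3LYP-D3(BJ)/def2-SVP in the gas phase. The path has a -73.7 kcal/mol reaction energy in electronic energy between the minima at the two ends of the path at ωB97M-V/def2-TZVP//B3LYP-D3(BJ)/def2-SVP in the gas phase.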